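`Fc1cc(F)cc([C:4]2=[CH:3][CH:5]=[CH:7][C@@H:8]2[SiH3:2])c1>>Fc1cc(F)cc([C:4]2([SiH3:2])[CH:3]=[CH:5][CH:7]=[CH:8]2)c1`

`CO[C:4]1=[CH:3][CH:5]=[CH:7][C@@H:8]1[SiH3:2]>>CO[C:4]1([SiH3:2])[CH:3]=[CH:5][CH:7]=[CH:8]1`

Taken from left to right as drawn, the one reaction is a [1,5]-sigmatropic shift of a silyl group around a cyclopentadiene ring and so is the other.

The single change between the two structures is the group on C4: the 3,5-difluorophenyl member bears a 3,5-difluorophenyl ring there, joined through a ring carbon, and the methoxy member bears a methoxy group, joined through its oxygen. On the left-hand side of each reaction stands a cyclopentadiene, a five-membered carbon ring with two double bonds. Its silyl group is bonded to C8, a ring carbon that also carries a hydrogen. On the right-hand side stands a second cyclopentadiene, with the silyl group on C4 and a lone hydrogen on C8. In both reactions, Si2-C4 is the new bond of the right-hand side, and Si2-C8 is lost. Within the ring, C3-C5 rises to a double bond, C8-C7 rises to a double bond, C4-C3 drops to a single bond and C5-C7 drops to a single bond. On each side the varied group stands on C4, an atom whose bonds change, and next to C8, another such atom; on the right-hand side it shares C4 with the silyl group.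

Lower means more negative or less positive, and a lower member is named only where the two differ by more than 1.0 kcal/mol; the structures of reactants and products were optimised once, at B3LYP-D3(BJ)/def2-SVP, and both levels use them; right-hand side less left-hand side, taken between the reactant and the product, each at its lowest located minimum: that is either member's reaction energy; the reaction energies compared are electronic ones, for the gas phase. For the reaction energy at B3LYP/def2-SVP the calculation returns 8.6 kcal/mol for the 3,5-difluorophenyl member and 15.9 kcal/mol for the methoxy member: the 3,5-difluorophenyl member is lower in reaction energy by 7.3 kcal/mol. At B3LYP-D3(BJ)/def2-SVP the reaction energy of the 3,5-difluorophenyl member is 7.6 kcal/mol and that of the methoxy member 14.8 kcal/mol: a difference of 7.2 kcal/mol, and the 3,5-difluorophenyl member lies lower. The methoxy member's reaction energy less the 3,5-difluorophenyl member's equals the energy of an exchange on paper, in which the methoxy member's reaction runs forwards and the 3,5-difluorophenyl member's backwards. The 3,5-difluorophenyl member's reaction energy shifts by -1.0 kcal/mol between B3LYP/def2-SVP and B3LYP-D3(BJ)/def2-SVP; the methoxy member's shifts by -1.1 kcal/mol: the difference goes from +7.3 kcal/mol to +7.2 kcal/mol, a change of 0.1 kcal/mol. For 132 pairs from 107 reactions of the class, the median shift of a reaction energy is 1.1 kcal/mol in size, the median change of a difference 0.5 kcal/mol; eight in ten differences change by 0.9 kcal/mol or less; a lower member is named at B3LYP/def2-SVP in 94 pairs; at B3LYP-D3(BJ)/def2-SVP that member stays lower in 90, gives way in none, and the call is too close in 4; that count includes this pair. For a pair of the class that was not counted, the difference at B3LYP/def2-SVP is kept as the estimate at B3LYP-D3(BJ)/def2-SVP, with 0.9 kcal/mol either way covering eight cases out of ten; the ranking is kept in 90 of 94 ranked pairs; single reaction energies are shifted at least twice as much, 1.1 kcal/mol against 0.5 kcal/mol in the median; agreement between the two settings is counted; the accuracy of either level is a separate matter. The rule, applied to this pair, misses by 0.1 kcal/mol, within the 0.9 kcal/mol allowed; the ranking is the same both times: the 3,5-difluorophenyl member lies lower at B3LYP/def2-SVP and at B3LYP-D3(BJ)/def2-SVP.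

How often such an estimate holds was counted on some computed cases of the class; for further cases it may hold less often.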